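`Clc1cccc(/[C:1]([CH:9]=[CH2:11])=[CH:7]/[CH:2]=[CH:4]\[CH3:8])c1>>Clc1cccc([C:1](=[CH:9]/[CH3:11])/[CH:7]=[CH:2]\[CH:4]=[CH2:8])c1`

`CC(C)(C)O/[C:1]([CH:9]=[CH2:11])=[CH:7]/[CH:2]=[CH:4]\[CH3:8]>>CC(C)(C)O[C:1](=[CH:9]/[CH3:11])/[CH:7]=[CH:2]\[CH:4]=[CH2:8]`

Read from left to right, both reactions drawn here are of one class: each is a [1,7]-sigmatropic hydrogen shift.

The single change between the two structures is the group on C1: a ring bearing chlorine in the 3-chlorophenyl member, and a tert-butoxy group, attached through its oxygen, in the tert-butoxy member. In the 3-chlorophenyl member, the chlorine stands meta to the ring carbon bonded to C1. The rest of the drawing is shared. Each reactant is an open chain of seven carbons, running C11, C9, C1, C7, C2, C4, C8, with double bonds at C9-C11, C7-C1 and C4-C2. C8 is a methyl end that carries H8. In both reactions, H8-C8 breaks and H8-C11 forms. In the same step, C8-C4, C2-C7 and C1-C9 each rise to a double bond, while C4-C2, C7-C1 and C9-C11 each drop to a single bond. The varied group is on neither atom that gains or loses a bond to H8. It sits on C1, an interior atom of the chain, which is joined to C9, and C9 is joined to C11. Each product is an isomer of its reactant, with the group on C1, a methyl end at C11 and a methylene end at C8.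

The zero of both barriers is the reactant at its lowest located minimum; no structure is optimised anew in the solvent model: the geometries are the gas-phase ones; every barrier below is an electronic energy at B3LYP-D3(BJ)/def2-SVP; at 1.0 kcal/mol or less a gap counts as too close to call.

In the gas phase one finds a barrier of 21.8 kcal/mol for the 3-chlorophenyl member and of 22.9 kcal/mol for the tert-butoxy member: the 3-chlorophenyl member has the lower one, by 1.1 kcal/mol.

For the 3-chlorophenyl member the barrier in a conductor-like polarizable continuum model of acetonitrile is 22.2 kcal/mol, for the tert-butoxy member it is 23.4 kcal/mol: the two lie 1.2 kcal/mol apart, and the 3-chlorophenyl member has the lower barrier.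

With the change of medium the 3-chlorophenyl member's barrier moves by +0.4 kcal/mol and the tert-butoxy member's by +0.5 kcal/mol; the gap between the two, counted as the tert-butoxy member's barrier less the 3-chlorophenyl member's, changes from +1.1 kcal/mol to +1.2 kcal/mol, by 0.1 kcal/mol.

Across 164 counted pairs of 66 reactions in this class, a single barrier moves by a median of 0.5 kcal/mol, the gap of a pair by a median of 0.1 kcal/mol, signs left aside; eight of ten gaps keep within 0.5 kcal/mol; of the 102 pairs whose gap is called in the gas phase, the order is kept in the conductor-like model of acetonitrile by 95, turned round by none and too close to call for 7; this pair is among those counted.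

When a further pair of the class is taken up, what the gap is in the gas phase serves as the estimate in the conductor-like model of acetonitrile, and 0.5 kcal/mol is what eight of ten keep within; the barriers themselves move at least twice as far: 0.5 kcal/mol in the median against 0.1 kcal/mol; the 0.5 kcal/mol comes from the spread of the gaps' moves and holds nothing of the error of the continuum model.

This pair's own move of the gap, 0.1 kcal/mol, lies within the 0.5 kcal/mol of eight in ten; the order of the two holds, with the 3-chlorophenyl member the lower in the gas phase as in the conductor-like model of acetonitrile.

How often such an estimate holds was counted on some computed cases of the class; for further cases it may hold less often.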